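`[CH:3]#[N+:5][O-:9].COC(=O)[C:8]1=[CH:6]CCC1=O`

C3-C6 and O9-C8 are the bonds to be made, and the bonds to be given up lie at C3-N5 and C6-C8, in `[CH:3]#[N+:5][O-:9].COC(=O)[C:8]1=[CH:6]CCC1=O>>COC(=O)[C@:8]12C(=O)CC[C@H:6]1[CH:3]=[N:5][O:9]2`.

As drawn, from left to right, this step is a 1,3-dipolar cycloaddition of a nitrile oxide to an alkene.

What are the two molecules on the left? The nitrile oxide `[CH:3]#[N+:5][O-:9]` has one hydrogen on C3 and a triple bond from C3 to N5. N5 bears a positive formal charge, and O9, bound to N5, bears a negative one. The alkene `COC(=O)[C:8]1=[CH:6]CCC1=O` is a five-membered carbon ring that holds the double bond C6-C8. C6 bears one hydrogen and a ring methylene group; C8 bears a methyl ester group and the ring's ketone carbon.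

What changes between the labelled atoms? C3-C6 forms and O9-C8 forms. No bond breaks outright: C6-C8 drops to a single bond, and C3-N5 is a double bond on the right. N5 and O9 bear no formal charge there.

What molecule stands on the right? The product `COC(=O)[C@@:8]12[O:9][N:5]=[CH:3][C@@H:6]1CCC2=O` is a single bicyclic molecule. Its new five-membered ring runs through C3, N5, O9, C8 and C6, and it shares C6-C8 with the carbon ring. C8 bears no hydrogen and C6 bears one, and both are drawn as stereocentres.

A reaction energy is the difference between the separate, relaxed molecules of the two sides; all energies are electronic energies in the gas phase; both levels are run on one set of geometries, from B3LYP-D3(BJ)/def2-SVP.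

At B3LYP/def2-SVP this step's reaction energy is -28.1 kcal/mol; at B3LYP-D3(BJ)/def2-SVP it is -34.6 kcal/mol, a shift of -6.5 kcal/mol.

Among the 1,539 steps counted for this class, shifts run from -8.8 kcal/mol to -5.9 kcal/mol in eight cases of ten, with a median of -7.3 kcal/mol; among those counted, this step lies inside that span.

As to a further step of the class, the estimate of the reaction energy at B3LYP-D3(BJ)/def2-SVP is the value at B3LYP/def2-SVP less 7.3 kcal/mol, allowing 1.5 kcal/mol (how far that span reaches from its median); that margin is on the change of level alone.

Applied to this step, the rule turns -28.1 kcal/mol into -35.4 kcal/mol (less 7.3 kcal/mol); at B3LYP-D3(BJ)/def2-SVP the calculation gives -34.6 kcal/mol, 0.8 kcal/mol away, inside the margin. With the geometries unchanged, a better level, ωB97M-V/def2-TZVP, gives this step a reaction energy of -41.7 kcal/mol.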